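In the reaction `COc1cccc([C@H:7]([C:6]#[CH:4])[O:8][CH:3]=[CH2:1])c1>>COc1cccc([CH:7]=[C:6]=[CH:4][CH2:1][CH:3]=[O:8])c1`, one bond has to be made, C1-C4, and one has to be broken, O8-C7. As drawn, from left to right, this step is a propargyl Claisen-type [3,3]-sigmatropic rearrangement to an allene. The reactant is an ether. Its oxygen, O8, carries on one side a vinyl group, in which C3 bears one hydrogen and is double-bonded to the methylene end C1. On the other side O8 is attached to C7, a stereocentre as drawn. C7 bears one hydrogen, an aryl ring and an ethynyl group, in which C6 is triple-bonded to C4 and C4 carries the terminal hydrogen. The aryl ring is a six-membered benzene ring, and a methoxy group stands meta to the ring carbon bonded to C7. Read along the connectivity, the atoms C1, C3, O8, C7, C6 and C4 form an open chain with C1 and C4 at its two ends. The new bond C1-C4 joins those two ends, and the bond O8-C7 that is lost lies at the middle of the chain. Four further bonds change along this chain. C3-O8 rises to a double bond, and C1-C3 drops to a single bond. C7-C6 rises to a double bond, and C6-C4 drops from a triple to a double bond. The product is again an open chain, now ending in an aldehyde group, in which C3 bears one hydrogen and is double-bonded to O8. C1 is a methylene carbon between C3 and C4. C7, C6 and C4 make up the allene unit, with C6 as its middle carbon, double-bonded to both neighbours and bearing no hydrogen. At one end of that unit, C7 keeps its hydrogen and the aryl ring; at the other, C4 keeps its hydrogen and now carries C1. Every hydrogen stays on the carbon that held it in the reactant, and the methoxy-bearing ring is the same in both structures. At the saddle point the six reacting atoms form a ring of six atoms, and C7 of that ring bears the aryl group. How far a bond has come means the share that it has made of its change in Wiberg bond order between the path's two ends; energies are electronic, at B3LYP-D3(BJ)/def2-SVP, in the gas phase, counted from the minimum at the reactant end of the path. 22.8 kcal/mol is the barrier, -29.1 kcal/mol the reaction energy. At the saddle point C1-C4 measures 2.43 Å (bond order 0.23) and O8-C7 measures 1.90 Å (bond order 0.44). There the two forming and breaking bonds have come 38% of their way on the mean; in its class, 120 steps computed alike, the median is 38% and eight of ten lie between 32% and 41%: this step lies inside that span. Cut in two at their median reaction energy, -24.9 kcal/mol, these steps part so: the more downhill half has its saddle points at a median of 37%, the other half at 40%: in this class the bonds have come less far at the saddle points of the more downhill steps; this step is of the more downhill half. Its class beside two others computed alike, in the order of their median reaction energies; each gives that median and the median of how far the bonds have come at the saddle points: a 1,3-dipolar cycloaddition of a nitrile imine to an alkene, 273 steps: -56.0 kcal/mol, 23%; this step's class, 120 steps: -24.9 kcal/mol, 38%; a loss of carbon dioxide from a 1,3,4-oxathiazol-2-one to a nitrile sulfide, 44 steps: +8.6 kcal/mol, 62%. On a next step of this step's class allow for 6 points to either side of the class's median: eight of ten or more of its steps lie within that; less far the more downhill that next step is.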